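`COc1cccc[c:3]1-[c:5]1[n:1][o:4][c:8](=O)[o:9]1>>COc1cccc[c:3]1[N:1]=[C:5]=[O:9].O=[C:8]=[O:4]`

`O=[c:8]1[o:4][n:1][c:5](-[c:3]2ccccn2)[o:9]1>>O=[C:8]=[O:4].c1cc[c:3]([N:1]=[C:5]=[O:9])nc1`

Each of the two reactions drawn here, read from left to right, is a loss of carbon dioxide from a dioxazolone to an isocyanate (the Lossen type).

The single change between the two structures is the group on C5: a benzene ring bearing a methoxy group in the 2-methoxyphenyl member, a pyridine ring in the 2-pyridyl member. Each reactant contains a five-membered ring of two carbons, two oxygens and one nitrogen. Around that ring, C5 is bonded to N1 and O9, N1 to O4, and C8 to O4 and O9, and C8 also carries a carbonyl oxygen outside the ring. In both members, C3-N1 forms, while C3-C5, N1-O4 and C8-O9 break. C5-O9 and O4-C8 each rise to a double bond. The changed group stands directly on the reacting atoms: its ring atom C3 is bonded to C5 in the reactant and to N1 in the product. In the 2-methoxyphenyl member, the methoxy group sits on a ring carbon next to C3. In the 2-pyridyl member, the ring nitrogen is bonded to C3. Each reaction gives two products: an isocyanate, with the changed group on N1 and the chain N1, C5, O9 joined by double bonds, and carbon dioxide, which contains C8 and O4.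

A gap is called only where it is larger than 1.0 kcal/mol; the numbers compared are electronic energies at B3LYP-D3(BJ)/def2-SVP; the geometries come from the gas phase for both media; a barrier means, for both members, the height above the reactant at its lowest located minimum.

In the gas phase one finds a barrier of 39.2 kcal/mol for the 2-methoxyphenyl member and of 41.5 kcal/mol for the 2-pyridyl member; the 2-methoxyphenyl member's is the lower by 2.3 kcal/mol.

In a conductor-like polarizable continuum model of acetonitrile, the 2-methoxyphenyl member has a barrier of 38.1 kcal/mol and the 2-pyridyl member one of 41.1 kcal/mol; the 2-methoxyphenyl member's is the lower by 3.0 kcal/mol.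

From the gas phase to the conductor-like model of acetonitrile the 2-methoxyphenyl member's barrier moves by -1.1 kcal/mol and the 2-pyridyl member's by -0.4 kcal/mol; taken as the 2-pyridyl member's barrier less the 2-methoxyphenyl member's, the gap is +2.3 kcal/mol in the gas phase and +3.0 kcal/mol in the conductor-like model of acetonitrile, a move of 0.7 kcal/mol.

Across 269 counted pairs of 190 reactions in this class, the same change of medium moves a barrier by 0.7 kcal/mol in the median and a pair's gap by 0.4 kcal/mol, sizes without sign; eight of ten gaps move by 0.9 kcal/mol or less; 63 of the pairs have a gap that is called in the gas phase: in the conductor-like model of acetonitrile the order is kept in 51 of these, turned round in none and too close to call in 12; this pair is one of those counted.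

With a further pair of the class in view, take the gap in the gas phase as the estimate of the gap in the conductor-like model of acetonitrile, usually to within 0.9 kcal/mol; the barriers themselves move somewhat further: 0.7 kcal/mol in the median against 0.4 kcal/mol, less than twice as far; the 0.9 kcal/mol comes from the spread of the gaps' moves and says nothing of the error of the continuum model.

For this pair the gap's move is 0.7 kcal/mol: within the 0.9 kcal/mol that covers eight cases of ten; the 2-methoxyphenyl member has the lower barrier in the gas phase and in the conductor-like model of acetonitrile alike: the order holds.

How often such an estimate holds was counted on some computed cases of the class; for further cases it may hold less often.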